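At the reactant end of the path no bond has started to change, and the drawing of the whole step is the place to begin: `CC(C)(C)[C:5]1=[C:4](c2ccco2)[C:8](=[O:2])[C:1](=[O:3])[O:10]1>>CC(C)(C)[C:5]([C:4](c1ccco1)=[C:8]=[O:2])=[O:10].[C-:1]#[O+:3]`. The step drawn here, read from left to right, is a loss of carbon monoxide from a furan-2,3-dione to an alpha-oxoketene.

Start with the molecule on the left, `CC(C)(C)[C:5]1=[C:4](c2ccco2)[C:8](=[O:2])[C:1](=[O:3])[O:10]1`. It is a five-membered ring of four carbons and one oxygen. Walk round it from the ring oxygen. O10 is bonded to C5 on one side and to C1 on the other. C1 carries O3 as a carbonyl oxygen. C8, the next atom along, carries O2 in the same way, and the bond C1-C8 links these two carbonyl carbons directly. Next comes C4, and C4 and C5 share the one carbon-carbon double bond of the ring, which brings the walk back to O10.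

Now the groups. C5 bears a tert-butyl group, and it is the ring carbon bonded to O10. C4 bears a furan ring, attached through the furan carbon next to the furan oxygen, and it stands next to the carbonyl carbon C8. C1 and C8 bear nothing beyond their carbonyl oxygens, and no hydrogen sits on any of the five ring atoms.

Two bonds break in this step: O10-C1 breaks and C1-C8 breaks. These are the two ring bonds of C1, and with both gone C1 leaves with O3 still attached, as carbon monoxide, `[C-:1]#[O+:3]`, drawn with a triple bond between C1 and O3. No new bond forms between atoms that were apart in the reactant. The rest of the change is a shift of bond orders along the atoms that stay behind, in `CC(C)(C)[C:5]([C:4](c1ccco1)=[C:8]=[O:2])=[O:10]`. O10-C5 rises to a double bond, which makes O10 a ketone oxygen on C5. C4-C5 drops to a single bond. C8-C4 rises to a double bond, and C8 then has double bonds to both C4 and O2, the ketene end of the product. C8-O2 is drawn double on both sides of the arrow. Read along the open chain of the product: the tert-butyl group, C5 with O10, C4 with the furan ring, C8 with O2. The furan ring and the tert-butyl group come through the step as drawn, and one molecule has become two.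

At B3LYP-D3(BJ)/def2-SVP in the gas phase: electronic energies, counted from the minimum at the reactant end of the path; a bond's progress is the share made of its change in Wiberg bond order between the path's two ends. 34.8 kcal/mol up to the saddle point, +23.2 kcal/mol from end to end of the path. At the saddle point O10-C1 measures 2.11 Å (bond order 0.22) and C1-C8 measures 2.15 Å (bond order 0.30). 72%: so far, on the mean, the two breaking bonds have come at the saddle point; over 158 steps of the class, computed alike, the median is 69%, and the middle eight tenths run from 65% to 74%: this step lies inside that span. These steps split at their median reaction energy, +18.8 kcal/mol: the less uphill half has its saddle points at a median of 67%, the other half at 72%: in this class the bonds have come less far at the saddle points of the less uphill steps; this step is of the more uphill half. Its class beside two others computed alike, in the order of their median reaction energies; each gives that median and the median of how far the bonds have come at the saddle points: a 1,3-dipolar cycloaddition of a nitrile ylide to an alkyne, 46 steps: -91.5 kcal/mol, 16%; a rearrangement of an isocyanide to a nitrile, 195 steps: -19.3 kcal/mol, 61%; this step's class, 158 steps: +18.8 kcal/mol, 69%. In 78 of every 100 steps of this step's class the bond that stands in O10-C1's place is further along at the saddle point than the one in C1-C8's, in 0 the other way round; in 22 the two are level or no call can be made; for this step no call can be made. Within 5 points of the median of this step's class: there lie eight of ten or more of its steps, and so much a next step of the class has to allow for; less far the less uphill that next step is. With the geometries unchanged, a better level, ωB97M-V/def2-TZVP, gives this step a reaction energy of +14.1 kcal/mol. At ωB97M-V/def2-TZVP the median reaction energy for this step's class would be about +12 kcal/mol in place of +18.8 kcal/mol.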